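Which groups sit on or next to the reacting atoms in `CC(=O)[C:9]#[N+:2][O-:3].C[C:6](C)=[S:1]>>CC(=O)[C:9]1=[N:2][O:3][C:6](C)(C)[S:1]1`?

As drawn, from left to right, this step is a 1,3-dipolar cycloaddition of a nitrile oxide to a thiocarbonyl group.

On the left stand two molecules. In the nitrile oxide, C9 carries an acetyl group, joined through its carbonyl carbon, and a triple bond to N2. N2 bears a formal positive charge and is bonded to O3, which bears a formal negative charge. In the thiocarbonyl partner, C6 carries two methyl groups and a double bond to S1.

What stands on the right? One neutral molecule with a ring of five atoms, read round as C9, N2, O3, C6 and S1. Its ring carbon C6 now holds both O3 and S1 beside its two methyl groups, and the acetyl group hangs from C9, the ring carbon between N2 and S1. The formal charges of the nitrile oxide are gone.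

Which bonds are new, and which are gone? Two bonds form: C9-S1 and O3-C6. No pair of bonded atoms on the left comes apart. S1-C6 drops to a single bond. C9-N2, triple on the left, stands as a double bond in the ring.

The energies are electronic, in the gas phase; each reaction energy is taken between the separate, relaxed molecules of the two sides; one set of geometries, optimised at B3LYP-D3(BJ)/def2-SVP, serves both levels.

From B3LYP/def2-SVP to B3LYP-D3(BJ)/def2-SVP this step's reaction energy goes from -36.6 kcal/mol to -43.6 kcal/mol: the reaction energy shifts by -7.0 kcal/mol.

In this class, with 71 steps counted, shifts run from -7.9 kcal/mol to -5.3 kcal/mol in eight cases of ten, with a median of -6.8 kcal/mol; this step is among those counted and lies inside that span.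

Given a further step of the class, the estimate of the reaction energy at B3LYP-D3(BJ)/def2-SVP is the value at B3LYP/def2-SVP less 6.8 kcal/mol, usually to within 1.5 kcal/mol (how far the span above reaches from its median); what the margin covers is the shift's spread among the counted steps, not the error of either level.

Worked on this step, -36.6 kcal/mol less 6.8 kcal/mol makes -43.4 kcal/mol, against -43.6 kcal/mol at B3LYP-D3(BJ)/def2-SVP; 0.2 kcal/mol apart, inside the margin.

How often such an estimate holds was counted on some computed cases of the class; for further cases it may hold less often.

For steps much like this one the more reliable ωB97M-V/def2-TZVP puts the reaction energy about 7 kcal/mol lower than B3LYP-D3(BJ)/def2-SVP does, which would make it about -51 kcal/mol for this step.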